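Here is the molecule: `CN(c1ccc(Br)cc1)S(=O)(=O)c1ccc[c:7]([C:2](=[O:1])[N:5]([c:3]2ccc(Br)c[cH:4]2)[CH3:6])c1`

Start at the far end, with the sulfonamide nitrogen, which carries a methyl and a bromophenyl ring. Its sulfur sits on the central benzene ring. Meta to that sulfur, at C7, the ring carries the carbonyl carbon C2, with O1 on it. From C2 we reach N5, which holds methyl C6 and, through C3, another ring with bromine opposite C3. The moving part is the C2-N5 bond. The motion is a rotation around the bond from carbon to nitrogen of an N-aryl amide. In the first minimum C6 stands on the side of O1, and in the second minimum C3 does. A neural network potential named OrbMol v2 yielded both energies and geometries.

The forecast came first, from someone who had the structures, the kind of step and a remark on the starting form, and no number. The forecaster took the start for the familiar folded form of a tertiary anilide, with C6 on the oxygen side, the two rings stacked roughly face to face and the anilide ring turned well out of the amide plane. The end looked less stable, because the stacking was lost and O1 came up against the twisted ring, with nothing in the gas phase to help the more polar form. The barrier was put down to breaking the amide resonance, and the forecaster judged it lower than in simple dialkyl amides, as nitrogen already shared its lone pair with its aryl ring. The sulfonyl group was thought to push it up a little by pulling electrons from C2, while crowding around C2 in the start gave some of that back and the bromine counted for little. At the saddle point the forecaster pictured N5 going pyramidal and the axis stretching as it lost its double-bond character.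

Barriers start from the starting minimum, as gas-phase electronic energy. The path passes through a saddle point 12.9 kcal/mol above the start. The path was traced from a single initial conformer. For the barrier the guess came to 15.0 kcal/mol, 2.1 kcal/mol too high. The end lies 4.7 kcal/mol above the start, which leaves a return barrier of 8.2 kcal/mol. For the end minus the start the guess stood at 2.5 kcal/mol, 2.2 kcal/mol too low. OrbMol v2 imitates ωB97M-V with def2-TZVPD.

Now the shape along the path. At the transition state the torsion O1-C2-N5-C6 comes to 76°; it is about 10° in the first minimum and about 155° in the second minimum. At the saddle point the torsion O1-C2-N5-C3 comes to -67°; it is about -175° in the first minimum and about -10° in the second minimum. At the transition state C6 and C3 straddle the carbonyl plane and lean toward O1. Just one of the two ways over the top was followed. A turn about C2-C7 comes with the motion, and a turn about N5-C3 comes with the motion. The tilt about N5-C3, counted from flat, is about 50° in the first minimum, about 10° in the transition structure and about 25° in the second minimum. C2-C7 goes from 1.51 Å through 1.49 Å in the transition state to 1.51 Å. C2-O1 passes from 1.22 Å in the first minimum to 1.20 Å at the transition state and to 1.21 Å in the second minimum. The angle sum at N5 goes from 360° in the first minimum to about 350° at the saddle and to 358° in the second minimum. C2-N5 is 1.37 Å in the first minimum, 1.44 Å at the transition state and 1.38 Å in the second minimum. For the axis at the transition state the guess, 1.44 Å, equals what was computed.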